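`Fc1cccc([CH2:3][OH:5])c1.COC[N:8]=[CH2:6]>>Fc1cccc([CH:3]=[O:5])c1.COC[NH:8][CH3:6]`

`COC(OC)[CH2:3][OH:5].COC[N:8]=[CH2:6]>>COC(OC)[CH:3]=[O:5].COC[NH:8][CH3:6]`

The two reactions drawn here belong to one class: read from left to right, each is an uncatalysed transfer of two hydrogens from an alcohol to an imine.

The 3-fluorophenyl member and the dimethoxymethyl member share one imine, in which N8 bears a methoxymethyl group and is joined by a double bond to the methylene carbon C6. They also share the reacting end of the alcohol: C3 carries H3 and the hydroxyl oxygen O5, and O5 carries H5. In both reactions, H3-C3 and O5-H5 break, while H3-C6 and H5-N8 form. C3-O5 rises to a double bond, and C6-N8 drops to a single bond. One group is changed, and it is bonded directly to C3, an atom that loses H3. In the 3-fluorophenyl member this group is a benzene ring with a fluorine at the meta position to C3. In the dimethoxymethyl member the group is a single carbon bearing one hydrogen and two methoxy groups. Each alcohol gives an aldehyde, with the changed group still bonded to C3. The imine gives one secondary amine in both reactions: N8 carries the former H5, the methoxymethyl group and C6, which is now a methyl group holding the former H3.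

At 1.0 kcal/mol or less a gap counts as too close to call; all barriers here are electronic energies from one level, B3LYP-D3(BJ)/def2-SVP; each structure is the one optimised in the gas phase, with the solvent model added by a single-point calculation; for either member a barrier is the height above the separated molecules.

The barriers in the gas phase are 13.7 kcal/mol for the 3-fluorophenyl member and 17.0 kcal/mol for the dimethoxymethyl member, a gap of 3.3 kcal/mol with the 3-fluorophenyl member as the lower.

The 3-fluorophenyl member comes to a barrier of 15.6 kcal/mol in a conductor-like polarizable continuum model of acetonitrile, the dimethoxymethyl member to one of 18.1 kcal/mol; the 3-fluorophenyl member's is the lower by 2.5 kcal/mol.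

The barriers move by +1.9 kcal/mol for the 3-fluorophenyl member and by +1.1 kcal/mol for the dimethoxymethyl member between the gas phase and the conductor-like model of acetonitrile; with its sign, as the dimethoxymethyl member's barrier less the 3-fluorophenyl member's, the gap reads +3.3 kcal/mol and then +2.5 kcal/mol: a move of 0.8 kcal/mol.

For the 192 pairs counted in this class, which 189 reactions make up, barriers move by 1.3 kcal/mol in the median, gaps by 0.3 kcal/mol, each taken without its sign; in eight of ten pairs the gap moves by 0.7 kcal/mol at most; of the 103 pairs with a called gap in the gas phase the order is the same in the conductor-like model of acetonitrile for 79, the other way round for none and too close to call for 24; this pair is one of those counted.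

With a further pair of the class in view, the gap in the gas phase stands for the gap in the conductor-like model of acetonitrile, give or take 0.7 kcal/mol in eight cases of ten; the barriers themselves move at least twice as far: 1.3 kcal/mol in the median against 0.3 kcal/mol; how true the continuum model is lies outside these numbers.

This pair's gap moves by 0.8 kcal/mol, beyond the allowance of 0.7 kcal/mol; the order of the two holds, with the 3-fluorophenyl member the lower in the gas phase as in the conductor-like model of acetonitrile.

How often such an estimate holds was counted on some computed cases of the class; for further cases it may hold less often.

On the same geometries the more reliable ωB97M-V/def2-TZVP gives gas-phase barriers of 25.6 kcal/mol for the 3-fluorophenyl member and 29.0 kcal/mol for the dimethoxymethyl member.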